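The forecaster thought of a reluctant migrant on seeing `[H]/N=[C:2](\[N:5]=[C:4]=C)[CH:9](C)C>>C=[C:4]([N:5]=[C:2]=N)[CH:9](C)C`. It reasoned that a secondary alkyl carbon like C9 would bring neither a lone pair nor a pi system to ease a bridged geometry.

What does the drawing itself say? C9 is the central carbon of the isopropyl group, and it is bonded to C2 on the left side of the arrow and to C4 on the right. C2 carries the imino nitrogen and is joined through N5 to C4, which ends in a methylene carbon. On the left, C4 is the middle of a cumulated unit with N5 and the methylene carbon. On the right, C2 is the middle of a cumulated unit between N5 and the terminal nitrogen. C9-C4 forms and C9-C2 breaks. C2-N5 rises to a double bond, and N5-C4 drops to a single bond. C9, C2, N5 and C4 are the reacting atoms, and they form a ring of four atoms at the transition state.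

The forecaster pictured C9 partly bonded to both C2 and C4 in that ring. The forecaster argued that the barrier should lie in the range of thermal alkyl shifts. It reasoned that the secondary carbon should help a little, and that the barrier should fall somewhat below that of a primary migrant. And where should the saddle point lie? The forecaster expected the change from a ketenimine to a carbodiimide to release energy. It reasoned that this should pull the transition state toward the reactant. It expected C9-C2 to be stretched and yet to stay shorter than the forming C9-C4 contact. It concluded that the position should be early.

What has to be known at the outset is whether a saddle point joins the two ends. The calculation locates one with a single imaginary frequency of 891i cm-1. Along the path the bonds change in one stage. Which bonds carry that motion? C9-C4 makes up 55% of the stretching of the two forming and breaking bonds in the imaginary mode, and C9-C2 makes up 45% of the stretching of the two forming and breaking bonds in the imaginary mode.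

Next comes the bond that must go. How long is it? The optimised structures have C9-C2 measuring 1.52 Å at the reactant end of the path, then C9-C2 measuring 1.98 Å at the transition state. The forecast of 2.00 Å for C9-C2 came out 0.02 Å too long, which counts as a hit.

And the bond that must appear? Here the computed geometries show C9-C4 measuring 1.52 Å at the product end of the path and C9-C4 measuring 2.06 Å at the transition state. The forecast of 2.20 Å for C9-C4 came out 0.14 Å too long, which counts as a hit. Between the two partial bonds, C9-C2 at the transition state, 1.98 Å, is shorter than C9-C4, 2.06 Å.

A distance alone does not tell how much of a bond is present, so a second measure has to be named. By bond order is meant the Wiberg bond order in the IAO basis, by charge the IAO charge. The saddle point carries a bond order of 0.41 for C9-C4 at the transition state and a bond order of 0.43 for C9-C2. Along the chain from C2 through N5 to C4 the calculation has a bond order of 1.32 for C2-N5 and a bond order of 1.41 for N5-C4.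

How far has each bond come between the two ends of the path? C9-C4 stands at 41% of its change in bond order, and C9-C2 stands at 56% of its change in bond order. On average the two forming and breaking bonds stand at 49% of their change in bond order. The blind forecast that the transition state would be early does not hold: the saddle point is central.

Where does the charge sit? A value at the saddle point needs the same atom's value in the reactant beside it. The migrating carbon C9 has -0.10 e on C9 at the reactant end of the path, then -0.18 e on C9 at the transition state. C2, the carbon it leaves, has 0.27 e on C2 at the reactant end of the path, then 0.34 e on C2 at the transition state. C4, the carbon it reaches, has 0.22 e on C4 at the reactant end of the path, then 0.25 e on C4 at the transition state.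

What remains is the cost. The level is B3LYP-D3(BJ)/def2-SVP in the gas phase and the energies are given in electronic energy, unless something else is named; a barrier is counted from the minimum at the reactant end of the path. How far apart do the two minima lie? The calculation arrives at a reaction energy of -12.0 kcal/mol in electronic energy between the minima at the two ends of the path at B3LYP-D3(BJ)/def2-SVP in the gas phase. And how high is the saddle point? The step has a barrier in electronic energy above the minimum at the reactant end of the path at B3LYP-D3(BJ)/def2-SVP in the gas phase that comes to 88.6 kcal/mol. The blind forecast of 38.0 kcal/mol for the barrier in electronic energy above the minimum at the reactant end of the path at B3LYP-D3(BJ)/def2-SVP in the gas phase came out 50.6 kcal/mol too low.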